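Let us start with the bonds, and you can follow them by their labels in `CC(C)(C)O/[CH:1]=[CH:3]/[O:2][CH2:6][CH:5]=[CH2:4]`. One bond forms: C1-C4, between the vinyl carbon that bears the tert-butoxy group and the terminal methylene of the allyl group. One bond breaks: O2-C6, the link between the ether oxygen and the allylic methylene. What happens to the bonds in between? C3-O2 rises to a double bond and C6-C5 rises to a double bond. C1-C3 drops to a single bond, and C5-C4 drops to a single bond as well. The result is the aldehyde `CC(C)(C)O[C@H:1]([CH2:4][CH:5]=[CH2:6])[CH:3]=[O:2]`, with the allyl group now on C1.

How do the reacting atoms arrange themselves at the saddle point? They form a ring of six atoms, C1, C3, O2, C6, C5 and C4, and its shape is a boat.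

Now you need a convention for the energies: the level is B3LYP-D3(BJ)/def2-SVP in the gas phase and the energies are given in electronic energy, unless something else is named; a barrier is counted from the reactant at its lowest located minimum. The saddle point and the minima on both sides were optimised there, and every other level is a single point on those structures.

Two questions are open. What does a change of level do to the barrier of this step? And how high is the barrier at each level?

Take the shifts, one level after another. For this saddle point, in electronic energy in the gas phase, the change from B3LYP-D3(BJ)/def2-SVP to M06-2X/def2-TZVP//B3LYP-D3(BJ)/def2-SVP raises the barrier, counted from the reactant at its lowest located minimum, by 8.8 kcal/mol. Going the other way from the home level, in electronic energy in the gas phase, the change from B3LYP-D3(BJ)/def2-SVP to ωB97X-D/def2-SVP//B3LYP-D3(BJ)/def2-SVP raises the barrier, counted from the reactant at its lowest located minimum, by 8.2 kcal/mol.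

Now the barriers themselves, in the same order of levels. The home level yields a 27.1 kcal/mol barrier in electronic energy above the reactant at its lowest located minimum at B3LYP-D3(BJ)/def2-SVP in the gas phase. Next you have a 36.0 kcal/mol barrier in electronic energy above the reactant at its lowest located minimum at M06-2X/def2-TZVP//B3LYP-D3(BJ)/def2-SVP in the gas phase. The third value is a 35.4 kcal/mol barrier in electronic energy above the reactant at its lowest located minimum at ωB97X-D/def2-SVP//B3LYP-D3(BJ)/def2-SVP in the gas phase.

And what of the reaction energy from ether to aldehyde? The calculation finds a -17.9 kcal/mol reaction energy in electronic energy between the separate, relaxed molecules of the two sides at B3LYP-D3(BJ)/def2-SVP in the gas phase. Beside it stands a -17.0 kcal/mol reaction energy in electronic energy between the separate, relaxed molecules of the two sides at M06-2X/def2-TZVP//B3LYP-D3(BJ)/def2-SVP in the gas phase. The remaining single point comes to a -19.9 kcal/mol reaction energy in electronic energy between the separate, relaxed molecules of the two sides at ωB97X-D/def2-SVP//B3LYP-D3(BJ)/def2-SVP in the gas phase.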